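`Cc1cc(-c2c(F)c(F)c(F)c(F)c2F)c[c:3]([N:5]=[N+:8]=[N-:7])[n:6]1`

I start from the drawing. The reactant is a six-membered ring with a single ring nitrogen, N6. C3 is bonded to N6, and C3 carries the azide chain. N5 is the chain atom on C3. N8 stands in the middle of the chain with a formal plus charge. N7 is the end of the chain with a formal minus charge. The other ring neighbour of N6 carries a methyl group. The ring carbon opposite N6 carries a pentafluorophenyl group, a benzene ring with five fluorines.

Here is the step as drawn: `Cc1cc(-c2c(F)c(F)c(F)c(F)c2F)c[c:3]([N:5]=[N+:8]=[N-:7])[n:6]1>>Cc1cc(-c2c(F)c(F)c(F)c(F)c2F)c[c:3]2[n:5][n:8][n:7][n:6]12`.

As drawn, from left to right, this step is an azide-tetrazole ring closure.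

Now I read off the change. N7 must reach N6, so a ring closes. N6-N7 forms, and it is the bond drawn as new. The product as drawn has a five-membered ring sharing an edge with the six-membered ring. C3 and N6 are the two atoms that both rings share. The right side of the drawing carries no formal charges.

I fix my terms before I walk the path. Energies are given in electronic energy at B3LYP-D3(BJ)/def2-SVP in the gas phase and a barrier is counted from the minimum at the reactant end of the path, unless something else is named. By bond order is meant the Wiberg bond order in the IAO basis, by charge the IAO charge.

The bond to follow is N6-N7. I look at N6 and N7 on the climb. At 26% of the stretch of the path in which the bonds change, the electronic energy at B3LYP-D3(BJ)/def2-SVP in the gas phase is 18.3 kcal/mol above the minimum at the reactant end of the path, with N6-N7 at 2.21 Å (bond order 0.23).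

Where does the transition state lie? The transition state lies at 47% of the stretch of the path in which the bonds change.

How high is it? The climb comes out as a 20.0 kcal/mol barrier in electronic energy above the minimum at the reactant end of the path at B3LYP-D3(BJ)/def2-SVP in the gas phase. Beside it stands a 19.8 kcal/mol barrier in electronic energy above the minimum at the reactant end of the path at ωB97M-V/def2-TZVP//B3LYP-D3(BJ)/def2-SVP in the gas phase.

How far has the bond change come at that transition state? Judged by how far the bond change has come at the transition state, 36% (under 40% early, over 60% late), the transition state is early; the per cent of the stretch says where it lies on the way, which is another measure.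

The path runs in two stages through a single transition state, with no minimum between them.

Where on the stretch does N6-N7 pass the middle of its change? N6-N7 reaches half of its change at 60% of the stretch of the path in which the bonds change.

I go on along the path and look at N6 and N7 once more. At 76% of the stretch of the path in which the bonds change, the electronic energy at B3LYP-D3(BJ)/def2-SVP in the gas phase is 14.8 kcal/mol above the minimum at the reactant end of the path, with N6-N7 at 1.67 Å (bond order 0.82).

The path goes on beyond the point at 76% of that stretch: the energy there is still 15.1 kcal/mol above the minimum at the product end of the path. The calculation finds a reaction energy that comes to -0.3 kcal/mol in electronic energy between the minima at the two ends of the path at B3LYP-D3(BJ)/def2-SVP in the gas phase.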